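The forecaster saw the structures and the bonds that change, along with the level and the medium, and it saw no number of the calculation. The reaction as drawn is `C=C(N)[CH:9]=[CH2:8].C[CH2:2][CH3:3]>>C[CH:2]=[CH2:3].C=C(N)[CH2:9][CH3:8]`. Partner A is `C[CH2:2][CH3:3]`, which bears H2, C2, C3 and H3, and partner B is `[CH2:8]=[CH:9]C(=C)N`, which bears C8 and C9. Read from left to right, the drawing moves two hydrogens between the partners: H2 leaves C2 and ends on C9, and H3 leaves C3 and ends on C8. Two bonds form, H2-C9 and H3-C8, and two break, C2-H2 and C3-H3. C2-C3 rises to a double bond and C9-C8 drops to a single bond. In partner A, C2 carries a methyl group and C3 is a terminal carbon. In partner B, C8 is the terminal carbon and C9 is joined to the carbon that bears the amino group. At the transition state the reacting atoms form a ring of six atoms: H2, C2, C3, H3, C8 and C9.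

From these structures the forecaster reasoned that the transfer would be costly because nothing in partner A would be activated. The forecaster argued that partner A offered no weak bond and that its carbon-hydrogen bonds were strong. It thought that the amino group would give partner B some help, but it expected that help to be modest. The forecaster expected a step close to thermoneutral, and it reasoned that such a step would place the transition state near the middle of the path. It expected both hydrogens to sit roughly midway between their carbons. The forecaster expected H2-C9 to be slightly longer than H3-C8 because H2 would be released more readily and C9 would be the less favourable site. It guessed a central transition state, one value for the barrier and one length for each of these two bonds.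

In the calculation the saddle point has a single imaginary frequency of 1368i cm-1, and along the path the bonds change in one stage. The breaking bonds enter with a C2-H2 distance of 1.10 Å at the reactant end of the path and a C3-H3 distance of 1.10 Å. C3-H3 at the transition state, 1.48 Å, is longer than C2-H2, 1.30 Å. Turning to the forming bonds, the product end of the path has an H2-C9 distance of 1.11 Å at the product end of the path and an H3-C8 distance of 1.10 Å. The saddle point itself has an H2-C9 distance of 1.47 Å at the transition state; the forecast of 1.45 Å for H2-C9 is 0.02 Å shorter than the calculated value and counts as a hit. The other forming bond comes with an H3-C8 distance of 1.29 Å. The forecast of 1.38 Å for H3-C8 is 0.09 Å longer than the calculated value and counts as a hit.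

The bond orders are of Wiberg's kind, in the IAO basis and the charges are IAO charges, at B3LYP-D3(BJ)/def2-SVP. On that scale, the bond order of H3-C8 at the transition state, 0.57, is larger than that of H2-C9, 0.38, and the bond order of C3-H3 at the transition state, 0.38, is smaller than that of C2-H2, 0.54. Between the carbons, the saddle point shows C2-C3 with a bond order of 1.33 at the transition state beside C9-C8 with a bond order of 1.29. Measured against the two ends of the path, H2-C9 has covered 41% of the way to its product bond order, and H3-C8 has covered 60% of the way to its product bond order. On the side of the breaking bonds, C2-H2 has covered 43% of the way to its product bond order, and C3-H3 has covered 60% of the way to its product bond order. On average the four forming and breaking bonds stand at 51% of their change in bond order, with a synchronicity of 0.88 at the transition state. The blind forecast that the transition state would be central holds: the saddle point is central. Charge also moves between the partners: partner A has given up 0.15 e of charge at the transition state, and partner B has taken up 0.15 e of charge at the transition state.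

The energy of the step is the remaining question. Unless something else is named, an energy here is an electronic energy at ωB97M-V/def2-TZVP on geometries from B3LYP-D3(BJ)/def2-SVP in the gas phase, and a barrier is counted from the complex of the two partners. For the step as a whole the calculation arrives at a reaction energy in electronic energy between the minima at the two ends of the path at ωB97M-V/def2-TZVP//B3LYP-D3(BJ)/def2-SVP in the gas phase that comes to 0.3 kcal/mol. The climb to the saddle point comes next. On the geometries optimised at B3LYP-D3(BJ)/def2-SVP, the saddle point's and those of the minima on both sides, the barrier in electronic energy above the complex of the two partners in the gas phase comes to 45.5 kcal/mol at B3LYP-D3(BJ)/def2-SVP, 52.3 kcal/mol at M06-2X/def2-TZVP and 53.3 kcal/mol at ωB97M-V/def2-TZVP. The blind forecast of 55.0 kcal/mol for the barrier in electronic energy above the complex of the two partners at ωB97M-V/def2-TZVP//B3LYP-D3(BJ)/def2-SVP in the gas phase lies 1.7 kcal/mol over the calculated value and counts as a hit.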